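Begin at the reactant end of the path, before any bond has started to change, with the reaction as drawn: `C1CC([C@H:5]2[CH:9]=[CH:1][CH2:7][N:8]=[N:4]2)C1>>C1CC(/[CH:5]=[CH:9]\[CH:1]=[CH2:7])C1.[N:4]#[N:8]`. The step drawn here, read from left to right, is a retro-Diels-Alder loss of dinitrogen from a 3,6-dihydropyridazine to a diene.

The reactant, `[CH:1]1=[CH:9][C@H:5](C2CCC2)[N:4]=[N:8][CH2:7]1`, is a single six-membered ring of four carbons and two nitrogens. Walking round it from the substituted carbon, the atoms run C5, C9, C1, C7, N8, N4, and back to C5. C9 and C1 share the carbon-carbon double bond of the ring, and N8 and N4 share the nitrogen-nitrogen double bond. C5 and C7, the two ring carbons that hold the nitrogens, are saturated. C5 carries one hydrogen and a cyclobutyl group, a four-membered carbon ring joined through one of its carbons, and C5 is the one stereocentre of the molecule. C7 is a plain methylene with two hydrogens. C9 and C1 carry one hydrogen each. The nitrogens carry no groups at all. The cyclobutyl group is the one group on the ring, and it stands directly on C5, a neighbour of both N4 and C9.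

Now the bonds that change. Two bonds break: C5-N4 and C7-N8, the two links that tie the nitrogens to carbon. The pair of nitrogens leaves as `[N:4]#[N:8]`, and N8-N4, a double bond as drawn, ends as the triple bond of that molecule. On the carbon side, C5-C9 rises to a double bond, C1-C7 rises to a double bond, and C9-C1 drops to a single bond. The four carbons C5, C9, C1 and C7 are then an open chain, the diene `[CH2:7]=[CH:1]/[CH:9]=[CH:5]\C1CCC1`. C7 ends as the methylene end of that diene. C5 ends as a doubly bonded carbon with its one hydrogen and its cyclobutyl group, and its stereocentre is gone. The product as drawn has the cyclobutyl group and the rest of the diene on the same side of C5-C9. That is the whole change: one ring goes in, and two molecules come out.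

At B3LYP-D3(BJ)/def2-SVP in the gas phase: electronic energies, counted from the minimum at the reactant end of the path; a bond's progress is the share made of its change in Wiberg bond order between the path's two ends. This step's barrier is 11.6 kcal/mol and its reaction energy -32.3 kcal/mol. The saddle point in numbers: C5-N4 1.83 Å (bond order 0.57) and C7-N8 1.86 Å (bond order 0.57). At the saddle point the two breaking bonds have come 40% of their way on the mean; its class, 274 steps computed alike, has a median of 38%, with eight of ten from 35% to 41%: this step lies at the upper edge of that span, within a point of its end. These steps split at their median reaction energy, -31.5 kcal/mol: the more downhill half has its saddle points at a median of 38%, the other half at 39%: within a point of each other: in this class the two halves do not part; this step is of the more downhill half. The 87 classes computed alike, cut in three by their median reaction energies: in the most downhill third (-107.9 kcal/mol to -31.5 kcal/mol) the classes' saddle points lie at a median of 27%, in the middle third at 39%, in the third at the uphill end (-9.5 kcal/mol to +39.7 kcal/mol) at 51%; this step's class, at -31.5 kcal/mol, is of the first third; for related steps textbooks know this direction, the more downhill the earlier the saddle point, as the Hammond postulate. In this step's class the bonds have come within 3 points of the class's median in eight of ten or more of the steps: so much to allow for on a next step of the class.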